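The forecaster in this case had the structures, the bonds that change, the level, the medium and the question asked, and it had no number of the calculation. The step as drawn is `C[c:11]1[n:2][cH:8][cH:1][n:9][n:4]1.CN(C)C(=O)[CH:10]=[CH2:6]>>CN(C)C(=O)[C@@H:10]1[C@:11]2(C)[N:2]=[CH:8][C@@H:1]([N:9]=[N:4]2)[CH2:6]1`. As drawn, from left to right, this step is a Diels-Alder reaction of an azine with an alkene. Partner A is `C[c:11]1[n:2][cH:8][cH:1][n:9][n:4]1`, which bears C1, N2, N4, C8, N9 and C11, and partner B is `[CH2:6]=[CH:10]C(=O)N(C)C`, which bears C6 and C10.

Partner A is a six-membered ring holding three nitrogen atoms and three carbon atoms. Two bonds form, C11-C10 and C1-C6. C11 bears the methyl group, C10 bears the dimethylamide group, C1 bears a hydrogen, and C6 is the methylene end of the alkene. In the drawn product N4-N9 and N2-C8 are double bonds, and C10-C6 has dropped to a single bond.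

The forecaster reasoned that the exposed methylene end C6 would attack the ring carbon C1. It expected that bond to be the more advanced of the two. It also expected C11-C10 to stay considerably longer at the transition state because that bond joins two substituted carbons with a poorer orbital match at C10. For the barrier, the forecaster reasoned that the ring of partner A would act as the acceptor and that the alkene would be the richer partner. It mistakenly judged that the amide would be only a mild donor, though an amide group joined through its carbonyl carbon is an acceptor, and it judged that the methyl group on C11 would slightly deactivate the ring. It expected the new carbon-carbon bonds to offset the cost of breaking up the ring in part. The forecaster pictured one bond advanced and the other still long, and it concluded that the transition state would be central.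

The account now passes to the calculation. The optimised saddle point has a single imaginary frequency of 535i cm-1. Along the path the bonds change in one stage. The structure at this point has a C11-C10 distance of 2.28 Å at the transition state. The forecast of 2.52 Å for C11-C10 came out 0.24 Å too long. The other new bond shows a C1-C6 distance of 1.99 Å. The forecast of 2.18 Å for C1-C6 came out 0.19 Å too long. The path ends with a C11-C10 distance of 1.59 Å at the product end of the path and a C1-C6 distance of 1.56 Å. The motion at the saddle point is shared between these two bonds: C11-C10 makes up 28% of the stretching of the two forming bonds in the imaginary mode, and C1-C6 makes up 72% of the stretching of the two forming bonds in the imaginary mode.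

Bond orders give a second view of the same structure, and charges are IAO charges and bond orders are Wiberg bond orders in the IAO basis, at B3LYP-D3(BJ)/def2-SVP. The bond order of C1-C6 at the transition state, 0.48, is larger than that of C11-C10, 0.32. The ring of partner A holds C11-N4 with a bond order of 1.20 at the transition state, N9-C1 with a bond order of 1.19 and C11-N2 with a bond order of 1.25. The same ring has C8-C1 with a bond order of 1.18, N4-N9 with a bond order of 1.65 and N2-C8 with a bond order of 1.62. The alkene of partner B has C10-C6 with a bond order of 1.42. C11-C10 has covered 35% of the way to its product bond order, and C1-C6 has covered 50% of the way to its product bond order. On average the two forming bonds stand at 43% of their change in bond order. Concerning the position of the saddle point on the path, the blind forecast that the transition state would be central holds: the transition state is central.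

Energies remain to be discussed. Energies are given in electronic energy at ωB97M-V/def2-TZVP//B3LYP-D3(BJ)/def2-SVP in the gas phase, unless something else is named, and a barrier is counted from the complex of the two partners. Between its two ends the step has a -11.0 kcal/mol reaction energy in electronic energy between the minima at the two ends of the path at ωB97M-V/def2-TZVP//B3LYP-D3(BJ)/def2-SVP in the gas phase. For the saddle point the calculation reports a barrier in electronic energy above the complex of the two partners at ωB97M-V/def2-TZVP//B3LYP-D3(BJ)/def2-SVP in the gas phase that comes to 23.7 kcal/mol. The blind forecast of 25.0 kcal/mol for the barrier in electronic energy above the complex of the two partners at ωB97M-V/def2-TZVP//B3LYP-D3(BJ)/def2-SVP in the gas phase came out 1.3 kcal/mol too high, which counts as a hit.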